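`Cl[C:1]#[N+:7][N-:5]c1ccccc1.CO[C:6](C)=[CH2:3]`

Look at what sits on the reacting atoms. In the first molecule, C1 carries a chlorine and is drawn triple-bonded to N7, while N5 at the other end carries a phenyl ring and the formal negative charge. In the second molecule, C6 carries a methoxy group and a methyl group, and C3 is a bare methylene end. The reaction as drawn is `Cl[C:1]#[N+:7][N-:5]c1ccccc1.CO[C:6](C)=[CH2:3]>>CO[C@:6]1(C)[C:1](Cl)=[N:7][N:5](c2ccccc2)[CH2:3]1`. As drawn, from left to right, this step is a 1,3-dipolar cycloaddition of a nitrile imine to an alkene.

Two bonds form, C1-C6 and N5-C3, and they close a ring of five atoms: C1, N7, N5, C3 and C6. C6-C3 drops to a single bond. C1-N7 is drawn triple on the left and double on the right.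

From these structures the forecaster reasoned that the methoxy and methyl groups should make the alkene electron-rich. It reasoned that the chlorine and the phenyl ring should make the dipole a good match for such an alkene. That pairing should bring the barrier below that of a plain alkene. A quaternary carbon at C6 should add some cost, and the forecaster expected the oxygen's lost conjugation to add more. The forecaster judged that the pairing would outweigh both costs. It guessed a figure for the barrier above the separated molecules. It reasoned that the reaction energy should be negative, since two pi bonds would be traded for two sigma bonds. The high energy of the dipole should add to that, and the forecaster guessed a figure for this as well.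

Now to the calculation. What follows is electronic energy at ωB97M-V/def2-TZVP on geometries from B3LYP-D3(BJ)/def2-SVP in the gas phase, with each barrier counted from the separated molecules, wherever nothing else is named. How high is the climb? The calculation arrives at a barrier that comes to 7.6 kcal/mol above the separated molecules, in electronic energy at ωB97M-V/def2-TZVP//B3LYP-D3(BJ)/def2-SVP in the gas phase. The blind forecast of 10.0 kcal/mol for the barrier in electronic energy above the separated molecules at ωB97M-V/def2-TZVP//B3LYP-D3(BJ)/def2-SVP in the gas phase lies 2.4 kcal/mol over the calculated value.

The same saddle point also has a barrier that comes to 13.5 kcal/mol above the complex of the two partners, in electronic energy at ωB97M-V/def2-TZVP//B3LYP-D3(BJ)/def2-SVP in the gas phase. The two zeros can also be set side by side with the method that made the geometries. Counted from the complex of the two partners the barrier in electronic energy at B3LYP-D3(BJ)/def2-SVP in the gas phase is 7.3 kcal/mol higher than counted from the separated molecules. The depth of the complex is no sharp number here: in a double-zeta basis close partners borrow each other's basis functions, and that lowers both the complex and the transition state by a few kcal/mol against the separated molecules.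

Next comes the choice of method, with the structures left as they are. Side by side, the barrier in electronic energy above the separated molecules in the gas phase, always with the saddle point and the minima on both sides as optimised at B3LYP-D3(BJ)/def2-SVP, comes to 2.7 kcal/mol at B3LYP-D3(BJ)/def2-SVP, 5.9 kcal/mol at M06-2X/6-311+G(d,p), 2.7 kcal/mol at PBE0-D3(BJ)/def2-SVP, 9.1 kcal/mol at ωB97X-D/def2-TZVP and 7.6 kcal/mol at ωB97M-V/def2-TZVP. Taking the shifts one at a time, set against B3LYP-D3(BJ)/def2-SVP, M06-2X/6-311+G(d,p)//B3LYP-D3(BJ)/def2-SVP raises the barrier, counted from the separated molecules, by 3.2 kcal/mol; both barriers are in electronic energy in the gas phase. Next, set against B3LYP-D3(BJ)/def2-SVP, ωB97X-D/def2-TZVP//B3LYP-D3(BJ)/def2-SVP raises the barrier, counted from the separated molecules, by 6.4 kcal/mol; both barriers are in electronic energy in the gas phase. For the third method, set against B3LYP-D3(BJ)/def2-SVP, PBE0-D3(BJ)/def2-SVP//B3LYP-D3(BJ)/def2-SVP moves the barrier, counted from the separated molecules, by 0.0 kcal/mol: the two values count as about the same; both barriers are in electronic energy in the gas phase.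

That leaves where the step leads. The step has a reaction energy of -65.1 kcal/mol between the minima at the two ends of the path, in electronic energy at ωB97M-V/def2-TZVP//B3LYP-D3(BJ)/def2-SVP in the gas phase. The step shows a reaction energy of -58.0 kcal/mol between the minima at the two ends of the path, in electronic energy at B3LYP-D3(BJ)/def2-SVP in the gas phase. The step also carries a reaction energy of -71.1 kcal/mol between the separate, relaxed molecules of the two sides, in electronic energy at ωB97M-V/def2-TZVP//B3LYP-D3(BJ)/def2-SVP in the gas phase. The blind forecast of -50.0 kcal/mol for the reaction energy in electronic energy between the separate, relaxed molecules of the two sides at ωB97M-V/def2-TZVP//B3LYP-D3(BJ)/def2-SVP in the gas phase lies 21.1 kcal/mol over the calculated value.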